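`COC(=O)[C:1]#[N+:7][N-:5]C.CC(C)[C:2]#[CH:4]`

The bonds that have to be made are C1-C2 and N5-C4, in `COC(=O)[C:1]#[N+:7][N-:5]C.CC(C)[C:2]#[CH:4]>>COC(=O)[c:1]1[n:7][n:5](C)[cH:4][c:2]1C(C)C`. As drawn, from left to right, this step is a 1,3-dipolar cycloaddition of a nitrile imine to an alkyne. The nitrile imine `C[N-:5][N+:7]#[C:1]C(=O)OC` is a chain of C1, N7 and N5. C1 carries the methyl ester group and is triply bonded to N7, which bears the formal positive charge. N7 is singly bonded to N5, which bears the formal negative charge and a methyl group. The alkyne `[CH:4]#[C:2]C(C)C` has its triple bond between C2, which carries an isopropyl group, and C4, which carries a hydrogen atom. The product `COC(=O)[c:1]1[n:7][n:5](C)[cH:4][c:2]1C(C)C` is a neutral pyrazole, a five-membered ring closed by the new bonds C1-C2 and N5-C4. The formal charges are gone, and C1-N7 and C2-C4 are no longer triple bonds. The ester-bearing C1 is now bonded to the isopropyl-bearing C2, and the methyl-bearing N5 is now bonded to C4, the ring carbon with the hydrogen atom. On geometries from B3LYP-D3(BJ)/def2-SVP throughout: electronic energies in the gas phase, with barriers from the complex of the two partners. From B3LYP/def2-SVP to B3LYP-D3(BJ)/def2-SVP this step's barrier goes from 13.2 kcal/mol to 10.7 kcal/mol: by -2.5 kcal/mol. The moves of 121 steps computed alike in its class have the median -1.9 kcal/mol; eight of ten are found in the span from -2.8 kcal/mol to 0.0 kcal/mol: this step lies inside that span. The barrier at B3LYP-D3(BJ)/def2-SVP of a next step computed alike is estimated by its barrier at B3LYP/def2-SVP with the class's median added, give or take 1.9 kcal/mol: it held in eight of ten or more of these steps. Left as it stands, this step's 13.2 kcal/mol at B3LYP/def2-SVP lies 2.5 kcal/mol from its barrier at B3LYP-D3(BJ)/def2-SVP; counting the median in, the sum is 11.3 kcal/mol, the distance 0.6 kcal/mol: within the allowance. The 121 steps counted include this step.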